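I start from the drawing: `Cc1ccc(-[c:1]2[n:4][s:2][c:6](=O)[o:7]2)s1>>Cc1ccc([C:1]#[N+:4][S-:2])s1.O=[C:6]=[O:7]`. C1 carries a thiophene ring, and that ring carries a methyl group. C6 carries a carbonyl oxygen. The five-membered ring runs from C1 through N4, S2, C6 and O7 back to C1. So N4 sits next to C1, and S2 sits between N4 and C6.

As drawn, from left to right, this step is a loss of carbon dioxide from a 1,3,4-oxathiazol-2-one to a nitrile sulfide.

Now the bonds. Two ring bonds break: C1-O7 and S2-C6. C1-N4 rises to a triple bond. C6-O7 rises to a double bond. The two fragments are `Cc1ccc(C#[N+][S-])s1` and `O=C=O`.

What would one expect from these structures? From the drawing one would expect S2-C6 to go first. The forecaster reasoned that sulfur would be the softer and more weakly held partner in the ring. The forecaster argued that the carbonyl carbon C6 would readily release it. The forecaster reasoned that C1-O7 would lag because that shorter bond should share some conjugation with the forming nitrile. The forecaster pictured a single stage with no intermediate. The transition state should be central on the way from ring to fragments. The forecaster reasoned that cutting two ring bonds at once would call for strong heating.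

I fix my terms before any number. By bond order is meant the Wiberg bond order in the IAO basis. The level is B3LYP-D3(BJ)/def2-SVP in the gas phase and the energies are given in electronic energy, unless something else is named; a barrier is counted from the minimum at the reactant end of the path.

Where does the transition state lie? The transition state comes at 48% of the stretch of the path in which the bonds change. By the change in the bonds, the blind forecast that the transition state would be central does not hold: the two breaking bonds have made 62% of their change in bond order at the transition state, on average: by that measure (under 40% early, over 60% late) it is late; where it lies on the way, in per cent of the stretch, is another measure.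

I read C1-O7 and S2-C6 at the saddle point: 48% into the stretch of the path in which the bonds change, the electronic energy at B3LYP-D3(BJ)/def2-SVP in the gas phase stands at 33.6 kcal/mol above the minimum at the reactant end of the path; C1-O7 is 2.05 Å long (bond order 0.27), S2-C6 is 2.19 Å long (0.53).

Next I want the height of that saddle point. The calculation offers a barrier in electronic energy above the minimum at the reactant end of the path at ωB97M-V/def2-TZVP//B3LYP-D3(BJ)/def2-SVP in the gas phase that comes to 41.6 kcal/mol. Right beside it stands a barrier in electronic energy above the minimum at the reactant end of the path at B3LYP-D3(BJ)/def2-SVP in the gas phase that comes to 33.6 kcal/mol. The blind forecast of 33.0 kcal/mol for the barrier in electronic energy above the minimum at the reactant end of the path at B3LYP-D3(BJ)/def2-SVP in the gas phase lies 0.6 kcal/mol under the calculated value and counts as a hit.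

Do the two ring bonds change together or one after the other? The blind forecast that S2-C6 would change before C1-O7 along the path does not hold: along the path S2-C6 lags behind C1-O7. C1-O7 reaches half of its change at 32% of the stretch of the path in which the bonds change, and S2-C6 reaches half of its change at 49% of that stretch.

For the shape of the path, the blind forecast that the path would run in one stage holds: along the path the bonds change in one stage.

Now I look again at C1-O7 and S2-C6: 96% into the stretch of the path in which the bonds change, the electronic energy at B3LYP-D3(BJ)/def2-SVP in the gas phase stands at 19.6 kcal/mol above the minimum at the reactant end of the path; C1-O7 is 2.46 Å long (bond order 0.02), S2-C6 is 2.68 Å long (0.11).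

The point at 96% of that stretch is not the path's end: its energy stands 11.8 kcal/mol above the minimum at the product end of the path. The step comes with a reaction energy in electronic energy between the minima at the two ends of the path at B3LYP-D3(BJ)/def2-SVP in the gas phase that comes to 7.8 kcal/mol. On the same geometries the more reliable ωB97M-V/def2-TZVP gives this step a reaction energy of +17.7 kcal/mol.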